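`C=[C:3]=[O:5].C/[CH:4]=[CH:7]\N`

At the saddle point the reacting atoms C3, O5, C7 and C4 form a ring of four atoms, and every bond that changes lies in that ring. The two molecules that meet are `C=[C:3]=[O:5]` and `C/[CH:4]=[CH:7]\N`. In the one, C3 is doubly bonded to O5 and also to a terminal methylene carbon that takes no part. In the other, C4 carries a methyl group, C7 carries an amino group, and the two carbons are joined by a double bond. The product `C=[C:3]1[O:5][C@@H:7](N)[C@H:4]1C` holds a ring of three carbons and one oxygen, with the methylene group still attached to C3 from outside.

Reading the structures side by side gives the list of changes. C4-C3 forms. C7-O5 forms. C7-C4 drops to a single bond, and C3-O5 drops to a single bond as well. Two molecules thus become one in a single step.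

How high is the saddle point above the two separated molecules? And how far does the answer differ when the energy is evaluated at other levels on the same optimised structures? A convention is needed at this point: what follows is electronic energy at B3LYP-D3(BJ)/def2-SVP in the gas phase wherever nothing else is named, with each barrier counted from the separated molecules. For this step the calculation finds a 17.9 kcal/mol barrier in electronic energy above the separated molecules at B3LYP-D3(BJ)/def2-SVP in the gas phase.

The other levels are single points on the structures optimised at B3LYP-D3(BJ)/def2-SVP, those of the saddle point and of the minima on both sides. The nearest in name comes next, and it yields a 23.1 kcal/mol barrier in electronic energy above the separated molecules at B3LYP/def2-SVP//B3LYP-D3(BJ)/def2-SVP in the gas phase. As a difference, going from B3LYP-D3(BJ)/def2-SVP to B3LYP/def2-SVP//B3LYP-D3(BJ)/def2-SVP, in electronic energy in the gas phase, raises the barrier, counted from the separated molecules, by 5.3 kcal/mol.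

The following level gives a 19.4 kcal/mol barrier in electronic energy above the separated molecules at M06-2X/def2-TZVP//B3LYP-D3(BJ)/def2-SVP in the gas phase. Set against the starting value, going from B3LYP-D3(BJ)/def2-SVP to M06-2X/def2-TZVP//B3LYP-D3(BJ)/def2-SVP, in electronic energy in the gas phase, raises the barrier, counted from the separated molecules, by 1.5 kcal/mol.

The remaining level returns an 18.0 kcal/mol barrier in electronic energy above the separated molecules at ωB97M-V/def2-TZVP//B3LYP-D3(BJ)/def2-SVP in the gas phase. Here going from B3LYP-D3(BJ)/def2-SVP to ωB97M-V/def2-TZVP//B3LYP-D3(BJ)/def2-SVP, in electronic energy in the gas phase, moves the barrier, counted from the separated molecules, by 0.2 kcal/mol, which counts as about the same.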